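The bonds to make and break are all in this one line: `CC(C)/[CH:4]=[S+:9]/[O-:5].C/[CH:3]=[CH:7]/c1ccco1>>CC(C)[C@@H:4]1[S:9][O:5][C@@H:7](c2ccco2)[C@@H:3]1C`. New bonds C4-C3 and O5-C7 form, C4-S9 drops to a single bond, and C3-C7 drops to a single bond. S9-O5 is drawn single on both sides of the arrow. Nothing is drawn as breaking outright, so the two partners simply end up as one molecule.

Take the left partner, `CC(C)/[CH:4]=[S+:9]/[O-:5]`. C4 carries an isopropyl group and one hydrogen and is double-bonded to S9. S9 carries a positive formal charge, and O5, on the end, carries a negative one. That gives three atoms in a row, C4, S9 and O5, with a carbon at one end and an oxygen at the other. The right partner, `C/[CH:3]=[CH:7]/c1ccco1`, is an alkene, with C3 double-bonded to C7, a methyl group on C3 and a furan ring on C7. The furan is joined through the ring carbon next to its oxygen.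

Now match the ends as the arrow does. C4 joins C3, the carbon with the methyl group, and O5 joins C7, the carbon with the furan. In the product, `CC(C)[C@@H:4]1[S:9][O:5][C@@H:7](c2ccco2)[C@@H:3]1C`, the ring runs C4, S9, O5, C7, C3 and back to C4: five atoms, with sulfur and oxygen side by side. The product is drawn with no formal charges, and the furan ring is drawn unchanged. The three neighbouring ring carbons C7, C3 and C4 each carry one substituent, and each is drawn as a stereocentre.

C4-C3 and O5-C7 form in the same step, through one transition state. That transition state is endo, with the reacting atoms in a ring of five atoms. Endo and exo go by the alkene's methyl group here, and not by its aryl group. How high is the barrier for this step?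

Each number in a solvent rests on single points at the gas-phase geometries, in electronic energy at B3LYP-D3(BJ)/def2-SVP, and is set against the gas phase; the barrier is counted from the complex of the two partners; up to 0.5 kcal/mol counts as about the same. For this step the calculation finds a barrier of 16.8 kcal/mol in the gas phase. With the conductor-like model, acetonitrile lowers the barrier by 0.4 kcal/mol; toluene lowers it by 0.2 kcal/mol: both count as about the same as in the gas phase. With SMD, acetonitrile lowers the barrier by 0.2 kcal/mol; toluene raises it by 0.1 kcal/mol: both count as about the same as in the gas phase. For each solvent the two continuum models, the conductor-like one and SMD, give barriers within 0.5 kcal/mol of each other. The charges are IAO charges. The labelled atoms are C3 and C7 of the alkene and C4, S9 and O5 of the other partner, and at them C4-C3 and O5-C7 form and C4-S9 and C3-C7 drop to single bonds, with S9-O5 drawn single throughout. At the transition state the labelled atoms bear 0.45 e less charge, signs aside, than at the reactant end of the path. Of every 100 steps computed alike whose labelled atoms bear over 0.10 e less charge, signs aside, at the transition state, acetonitrile in the conductor-like model lowers the barrier in 31, leaves it about the same in 35 and raises it in 34: this step is one of the 35 with about the same barrier; in SMD acetonitrile leaves this step's barrier about the same. B3LYP-D3(BJ)/def2-SVP puts this step's gas-phase barrier too low: on the same geometries ωB97M-V/def2-TZVP gives 25.6 kcal/mol.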